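Student: How high is the barrier for losing ethylene from `[H]/N=C(\C)NCC`, and what does the transition state look like?

Tutor: Let us begin as a forecaster did who saw only the drawn structures. The forecaster pictured a single cyclic movement of electrons through the reacting atoms, and it expected no intermediate along the way. Here is what anyone can read from the drawing. The labelled reaction is `[H]/[N:7]=[C:4](\C)[NH:9][CH2:6][CH3:8]>>[CH2:8]=[CH2:6].[H]/[N:9]=[C:4](/C)[NH2:7]`. The ethyl group hangs on N9 through C6, and C8 is its methyl end. H8 leaves C8 and goes to N7, the imine nitrogen on the other side of C4. That means that C8-H8 breaks, N7-H8 forms and C6-N9 breaks. The fragment that departs is `[CH2:8]=[CH2:6]`, and what remains is `[H]/[N:9]=[C:4](/C)[NH2:7]`. The reacting atoms H8, C8, C6, N9, C4 and N7 form a ring of six atoms at the transition state.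

On the barrier, the forecaster reasoned that a strong carbon-nitrogen single bond and a carbon-hydrogen bond would have to be given up with only partial compensation from the new bond to nitrogen and the emerging pi bond of ethylene. It thought that eliminations of this kind from a saturated ethyl group should be demanding. The forecaster judged the nitrogen acceptor to be more basic than a carbonyl oxygen, so it expected this case to lie a little below the most unfavourable ones.

On the geometry, the forecaster expected the hydrogen to be roughly midway in its transfer. It reasoned that the cleavage of the carbon-nitrogen bond should have to be well advanced for the pi bond of ethylene to begin forming, so it expected that bond to be substantially stretched. The forecaster inferred from bond orders near the midpoint that the transition state would be central.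

Now to the calculation, starting with the geometry. The transferring hydrogen starts with C8-H8 at 1.10 Å at the reactant end of the path. In the optimised saddle point we find C8-H8 at 1.41 Å at the transition state and N7-H8 at 1.29 Å. The forecast of 1.35 Å for N7-H8 is 0.06 Å longer than the calculated value and counts as a hit. At the far end the new bond settles with N7-H8 at 1.01 Å at the product end of the path.

Next look at the link between the ethyl group and the amidine. It begins with C6-N9 at 1.45 Å at the reactant end of the path, and the saddle point has C6-N9 at 2.00 Å at the transition state. On this distance, the forecast of 2.05 Å for C6-N9 is 0.05 Å longer than the calculated value and counts as a hit.

Then the energy, which needs a convention before any value: energies are given in electronic energy at B3LYP-D3(BJ)/def2-SVP in the gas phase, unless something else is named, and a barrier is counted from the minimum at the reactant end of the path. The climb to the six-membered saddle point comes out as a barrier of 55.5 kcal/mol in electronic energy above the minimum at the reactant end of the path at B3LYP-D3(BJ)/def2-SVP in the gas phase. The blind forecast of 44.0 kcal/mol for the barrier in electronic energy above the minimum at the reactant end of the path at B3LYP-D3(BJ)/def2-SVP in the gas phase lies 11.5 kcal/mol under the calculated value. For the whole fragmentation the calculation finds a reaction energy of 21.2 kcal/mol in electronic energy between the minima at the two ends of the path at B3LYP-D3(BJ)/def2-SVP in the gas phase.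

What remains is how far each bond has come at the top. A note on the terms: charges are IAO charges and bond orders are Wiberg bond orders in the IAO basis. The two bonds to H8 carry a bond order of 0.47 for N7-H8 at the transition state and a bond order of 0.43 for C8-H8, and the bond to the departing ethylene shows a bond order of 0.48 for C6-N9. Counted as progress, N7-H8 stands at 52% of its change in bond order, and C8-H8 stands at 56% of its change in bond order. Likewise C6-N9 stands at 52% of its change in bond order. On average the three forming and breaking bonds stand at 53% of their change in bond order. As to where the saddle point sits on the path, the blind forecast that the transition state would be central holds: the saddle point is central.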